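`N=[C:5]=[CH2:4].[H]/N=[C:1](/C#N)[NH2:8]`

Notes to self on this four-atom exchange. On the ketenimine, C5 is the middle carbon: it carries the imine nitrogen and is double-bonded to C4, a bare methylene end. On the other partner, C1 carries three groups: the cyano group, an imine nitrogen with its hydrogen, and the amino nitrogen N8. So C1 has no hydrogen of its own, and N8 is the only amino group in the pair. The reaction as drawn: `N=[C:5]=[CH2:4].[H]/N=[C:1](/C#N)[NH2:8]>>[H]/N=[C:5](/[CH2:4]/[C:1](C#N)=N\[H])[NH2:8]`.

Reading the two sides against each other, N8 ends up on C5 and C4 ends up on C1. C4-C1 and C5-N8 are new bonds, C1-N8 breaks, and C4-C5 drops to a single bond. That makes two bonds that form and one that breaks. The cyano group and the imine nitrogen stay on C1, and the imine nitrogen of the ketenimine stays on C5. The product is an open chain with C4 as a methylene between C5 and C1. At the transition state the reacting atoms form a ring of four atoms.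

Here is what the forecaster reasoned from these structures. The forecaster reasoned that C5 should be strongly electrophilic. It mistakenly thought that the lone pair of N8 would be made nucleophilic by the neighbouring imine, which in fact draws on that lone pair and makes it less nucleophilic. On the forecaster's reasoning, the approach of N8 to C5 should then come first. Once that contact grew, C4 should take on carbanion character and should turn nucleophilic. The forecaster judged C1 a good electrophile because of the cyano group and the imine next to it. C4 would then bond to C1, and the forecaster reasoned that C1-N8 would let go only after that. The forecaster thought that the cyano and imine groups would stabilise the transient extra charge on C1. The forecaster concluded that C4-C1 would change before C1-N8. It reasoned that the attack on C5 would run ahead of the rupture of C1-N8, and it pictured two stages through a single saddle point. The forecaster judged that this saddle point would be central. The forecaster reasoned that a four-centre exchange would need distortion, and it guessed a barrier from that.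

Now the calculation. Conventions for these notes: the level is B3LYP-D3(BJ)/def2-SVP in the gas phase and the energies are given in electronic energy, unless something else is named; a barrier is counted from the complex of the two partners. Also, bond orders are Wiberg bond orders in the IAO basis.

Where does the transition state lie? The transition state lies at 53% of the stretch of the path in which the bonds change. On its position, the blind forecast that the transition state would be central holds: judged by how far the bond changes have come, the transition state is central. At the saddle point the atom to look at is N8, which stands between C5 and C1. 53% into the stretch of the path in which the bonds change, the electronic energy at B3LYP-D3(BJ)/def2-SVP in the gas phase stands at 55.8 kcal/mol above the complex of the two partners; C4-C1 is 2.16 Å long (bond order 0.37), C5-N8 is 1.55 Å long (0.80), C1-N8 is 1.61 Å long (0.73). At the transition state, C1-N8 is less advanced than C5-N8.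

Now the height of the saddle point over the complex. The climb comes out as a barrier in electronic energy above the complex of the two partners at B3LYP-D3(BJ)/def2-SVP in the gas phase that comes to 55.8 kcal/mol. Beside it stands a barrier in electronic energy above the complex of the two partners at ωB97M-V/def2-TZVP//B3LYP-D3(BJ)/def2-SVP in the gas phase that comes to 58.3 kcal/mol. The blind forecast of 30.0 kcal/mol for the barrier in electronic energy above the complex of the two partners at B3LYP-D3(BJ)/def2-SVP in the gas phase was 25.8 kcal/mol too low.

Do the bonds change together or one after the other? Take the new bond on C5 next: C5-N8 is half changed at 31% of the stretch of the path in which the bonds change. For the other two bonds that form or break, C4-C1 is half changed at 59% of that stretch and C1-N8 is half changed at 59% of that stretch. Along the path C5-N8 changes before C1-N8, and along the path C4-C1 lags behind C5-N8. On sequence, the blind forecast that C4-C1 would change before C1-N8 along the path stays open: the calculation does not settle it. The forecast that the path would run in two stages does not hold: along the path the bonds change in one stage.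

Past the saddle point, what remains of the link between N8 and C1? 99% into the stretch of the path in which the bonds change, the electronic energy at B3LYP-D3(BJ)/def2-SVP in the gas phase stands at 0.7 kcal/mol below the complex of the two partners; C4-C1 is 1.59 Å long (bond order 0.95), C5-N8 is 1.40 Å long (1.09), C1-N8 is 2.25 Å long (0.06). Careful: the point at 99% of that stretch is not the path's end: its energy stands 21.8 kcal/mol above the minimum at the product end of the path. The whole step carries a reaction energy in electronic energy between the minima at the two ends of the path at B3LYP-D3(BJ)/def2-SVP in the gas phase that comes to -22.5 kcal/mol.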